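`O=[N+]([O-])c1cccc([C:8]#[CH:1])c1.C[BH:6]C`

We have two molecules on the board, and the groups around the reacting atoms come straight off the drawing. On the alkyne, C8 bears the benzene ring and C1, the terminal carbon, bears its own hydrogen. The ring carries a nitro group meta to the alkyne, with a formal plus charge on nitrogen and a formal minus charge on one oxygen. On the borane, B6 carries two methyl groups and H6.

We write the step out in full: `O=[N+]([O-])c1cccc([C:8]#[CH:1])c1.C[BH:6]C>>C[B:6](C)[C:8](c1cccc([N+](=O)[O-])c1)=[CH2:1]`.

Reading across, C8-B6 forms and C1-H6 forms, while B6-H6 breaks: two bonds form and one breaks. C8-C1 is drawn as a triple bond on the left and as a double bond on the right. On the right, B6 again has three substituents, the two methyl groups and C8, and C1 has two hydrogens, its own and the former H6. The methyl groups, the ring and the nitro group carry no labels and keep their bonds as drawn.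

The step drawn here, read from left to right, is a hydroboration of an alkyne by a free monomeric borane, boron and hydrogen adding to one side over four centres.

Now we walk the path from the reactant end to the product end, and two conventions come with us. Here the level is B3LYP-D3(BJ)/def2-SVP in the gas phase, energies are told in electronic energy and a barrier is measured from the complex of the two partners, save where something else is named. The charges are IAO charges and the bond orders are of Wiberg's kind, in the IAO basis.

Three labels stay on the board throughout: C8-B6, C1-H6 and B6-H6. 25% into the stretch of the path in which the bonds change, the electronic energy at B3LYP-D3(BJ)/def2-SVP in the gas phase stands at 6.4 kcal/mol above the complex of the two partners; C8-B6 is 2.04 Å long (bond order 0.31), C1-H6 is 2.05 Å long (0.05), B6-H6 is 1.23 Å long (0.85).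

Where does the transition state lie? The transition state lies at 41% of the stretch of the path in which the bonds change.

How high does the path stand there? The calculation gives a barrier that comes to 7.8 kcal/mol above the complex of the two partners, in electronic energy at B3LYP-D3(BJ)/def2-SVP in the gas phase. Beside it stands a barrier that comes to 8.3 kcal/mol above the complex of the two partners, in electronic energy at ωB97M-V/def2-TZVP//B3LYP-D3(BJ)/def2-SVP in the gas phase.

And how far have the three drawn bonds come by that point? The three forming and breaking bonds have made 30% of their change in bond order at the transition state, on average: by that measure (under 40% early, over 60% late) it is early; where it lies on the way, in per cent of the stretch, is another measure.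

Our attention goes next to C8-B6, the bond between boron and the carbon bearing the ring. At the transition state, C8-B6 is further along than C1-H6, and at the transition state, C8-B6 is further along than B6-H6. Along the path the bonds change in one stage.

Now we turn to H6 and its two bonds, B6-H6 and C1-H6, at a point beyond the transition state. 50% into the stretch of the path in which the bonds change, the electronic energy at B3LYP-D3(BJ)/def2-SVP in the gas phase stands at 6.2 kcal/mol above the complex of the two partners; C8-B6 is 1.72 Å long (bond order 0.62), C1-H6 is 1.50 Å long (0.32), B6-H6 is 1.31 Å long (0.55). At 50% of that stretch the path is not yet at its end: the energy there lies 52.8 kcal/mol above the minimum at the product end of the path. For the step as drawn, the calculation has a reaction energy of -46.6 kcal/mol between the minima at the two ends of the path, in electronic energy at B3LYP-D3(BJ)/def2-SVP in the gas phase.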